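`COc1ccc(/[CH:2]=[N+:7](/C)[O-:8])cc1.FC(F)(F)[C:3]#[CH:6]`

Two bonds to make, C2-C3 and O8-C6, and none marked to break outright, in this reaction: `COc1ccc(/[CH:2]=[N+:7](/C)[O-:8])cc1.FC(F)(F)[C:3]#[CH:6]>>COc1ccc([C@H:2]2[N:7](C)[O:8][CH:6]=[C:3]2C(F)(F)F)cc1`. The step drawn here, read from left to right, is a 1,3-dipolar cycloaddition of a nitrone to an alkyne.

Left-hand molecule, the nitrone: the reacting atoms run C2, N7, O8. C2 carries one hydrogen and an aryl ring, and that ring has a methoxy group para to C2. C2 is double-bonded to N7. N7 carries a methyl group and the formal positive charge. O8 is bonded to N7 and to nothing else, and it carries the formal negative charge.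

Right-hand molecule, the alkyne: a terminal alkyne with three carbons in all. C3 and C6 are joined by the triple bond. C6 carries one hydrogen, and C3 carries the trifluoromethyl group.

The pairing as drawn puts C3, the alkyne carbon with the trifluoromethyl group, on C2, the nitrone carbon with the aryl ring. C6, the alkyne carbon with the hydrogen, goes on O8.

Bond by bond: C2-C3 forms and O8-C6 forms, C2-N7 drops to a single bond, and C3-C6 drops to a double bond. The methoxy group, the aryl ring, the methyl group on N7 and the trifluoromethyl group keep their own bonds unchanged.

New in the product is a five-membered ring, running C2, C3, C6, O8, N7 and back to C2, with one double bond in it, between C3 and C6. The formal charges on N7 and O8 are gone. C2 now has four single bonds, to its hydrogen, the aryl ring, N7 and C3, and it is drawn as a stereocentre of one configuration.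

B3LYP-D3(BJ)/def2-SVP, gas phase, for energies, geometries and harmonic frequencies alike; in this class two molecules meet at the saddle point, and both barriers count from the separated molecules. Zero-point energy is what a molecule's vibrations keep at absolute zero; a barrier takes in its change from starting point to saddle point. A correction of +0.8 kcal/mol leads from 4.6 kcal/mol in electronic energy to 5.4 kcal/mol with zero-point energy. 203 reactions counted for the class: a median correction of +1.1 kcal/mol, four in five between +0.8 kcal/mol and +1.4 kcal/mol. Among these reactions a correction of +1.1 kcal/mol brought the electronic barrier to the one with zero-point energy, within a margin of 0.3 kcal/mol, in at least four cases in five. Here: 4.6 kcal/mol plus 1.1 kcal/mol makes 5.7 kcal/mol, against 5.4 kcal/mol computed: 0.3 kcal/mol apart, inside the margin.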